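Notes to self, one step, structures first: `CO[B:8](OC)[CH2:7][CH:5]=[CH2:4].FC(F)(F)[C:3](C(F)(F)F)=[O:6]>>CO[B:8](OC)[O:6][C:3](C(F)(F)F)(C(F)(F)F)[CH2:4][CH:5]=[CH2:7]`.

At first sight the forecaster reasoned that the two trifluoromethyl groups would pull electron density out of the carbonyl and make C3 an exceptionally strong acceptor.

The step drawn here, read from left to right, is an allylboration of a ketone with two like groups, in which the allyl group passes to the carbonyl carbon over a ring of six as boron passes to oxygen, giving a boron alkoxide.

Partner A is `[CH2:4]=[CH:5][CH2:7][B:8](OC)OC`, which bears C4, C5, C7 and B8, and partner B is `[O:6]=[C:3](C(F)(F)F)C(F)(F)F`, which bears C3 and O6.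

Reading the drawing: in partner A, B8 carries two methoxy groups and is bonded to C7, C7 is bonded to C5, and C5 is double-bonded to C4. In partner B, C3 carries two trifluoromethyl groups and is double-bonded to O6. Going across the arrow, C4-C3 forms, B8-O6 forms and C7-B8 breaks. C4-C5 drops to a single bond, C5-C7 rises to a double bond and O6-C3 drops to a single bond. Going round, B8, O6, C3, C4, C5 and C7 close the ring of six.

Now the rest of the forecast. The forecaster thought that boron with its two alkoxy groups would be only moderately Lewis acidic. It expected O6 to be a weak but adequate donor toward the empty orbital on boron. It reasoned that the electrophilic C3 would not need a strong push from boron coordination. The forecaster expected a strongly downhill step. It reasoned that a weak carbon-boron bond and the carbonyl double bond would give way to a strong boron-oxygen bond and a carbon-carbon single bond. A step of this kind should have an early transition state and a low barrier. The forecaster expected boron to reach toward the oxygen lone pair and B8-O6 to be fairly advanced at the transition state. It expected C7-B8 to stay close to its normal length.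

On to the calculation, where the path runs in one stage. At its saddle point the six atoms of the ring lie roughly as in the chair form of cyclohexane, not as in its boat form.

How long are the changing bonds? The new carbon-carbon bond comes out with C4-C3 at 2.18 Å at the transition state and C4-C3 at 1.55 Å at the product end of the path. The bond from boron to oxygen has B8-O6 at 1.93 Å at the transition state and B8-O6 at 1.38 Å at the product end of the path. The blind forecast of 1.72 Å for B8-O6 at the transition state is 0.21 Å shorter than the calculated value. The carbon-boron bond has C7-B8 at 1.59 Å at the reactant end of the path and C7-B8 at 1.68 Å at the transition state. For that bond, the forecast of 1.70 Å for C7-B8 is 0.02 Å longer than the calculated value and counts as a hit.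

How far have the bonds come? Charges are IAO charges and bond orders are Wiberg bond orders in the IAO basis, at B3LYP-D3(BJ)/def2-SVP. C4-C3 stands at 34% of its change in bond order at the transition state, and B8-O6 stands at 31% of its change in bond order. On the breaking side, C7-B8 stands at 21% of its change in bond order. The bond order of C4-C3 at the transition state, 0.33, and that of B8-O6, 0.34, are about the same. The remaining three bonds of the ring carry C5-C7 with a bond order of 1.20 at the transition state, C4-C5 with a bond order of 1.54 and O6-C3 with a bond order of 1.53. On average the three forming and breaking bonds stand at 29% of their change in bond order. As to where the saddle point sits on the path, the blind forecast that the transition state would be early holds: the transition state is early.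

Energies come in next, and one convention covers them: unless something else is named, an energy here is an electronic energy at ωB97X-D/def2-SVP on geometries from B3LYP-D3(BJ)/def2-SVP in the gas phase, and a barrier is counted from the complex of the two partners. On the orbital side, the computed values include the HOMO of partner A at -6.6 eV at B3LYP-D3(BJ)/def2-SVP and the LUMO of partner A at 0.7 eV at B3LYP-D3(BJ)/def2-SVP. Across from them stand the HOMO of partner B at -8.9 eV at B3LYP-D3(BJ)/def2-SVP and the LUMO of partner B at -3.0 eV at B3LYP-D3(BJ)/def2-SVP. The gap from the HOMO of partner B to the LUMO of partner A at B3LYP-D3(BJ)/def2-SVP, 9.6 eV, is larger than the gap from the HOMO of partner A to the LUMO of partner B at B3LYP-D3(BJ)/def2-SVP, 3.6 eV.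

What does it take to bring the two partners into this shape? The electronic distortion energy of partner B at B3LYP-D3(BJ)/def2-SVP in the gas phase, 13.7 kcal/mol, is smaller than that of partner A, 18.7 kcal/mol. Set against that cost stands an electronic interaction energy of -35.1 kcal/mol between the two distorted partners at the transition state at B3LYP-D3(BJ)/def2-SVP in the gas phase. Between the two ends of the path lies a -46.0 kcal/mol reaction energy in electronic energy between the minima at the two ends of the path at ωB97X-D/def2-SVP//B3LYP-D3(BJ)/def2-SVP in the gas phase.

How high is the climb? The calculation arrives at a barrier of 10.7 kcal/mol in electronic energy above the complex of the two partners at ωB97X-D/def2-SVP//B3LYP-D3(BJ)/def2-SVP in the gas phase. The blind forecast of 9.0 kcal/mol for the barrier in electronic energy above the complex of the two partners at ωB97X-D/def2-SVP//B3LYP-D3(BJ)/def2-SVP in the gas phase lies 1.7 kcal/mol under the calculated value and counts as a hit.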